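One bond has to break in `C[Si](C)(C)O[C:5]1=[CH:6][S:2][C@H:7]1C>>C[Si](C)(C)O/[C:5](=[CH:7]\C)[CH:6]=[S:2]`: S2-C7, the ring bond from sulfur to the carbon that bears the methyl group. No new connection between separate atoms is drawn. The remaining changes are rewritten bonds: S2-C6 rises to a double bond, C5-C7 rises to a double bond, and C6-C5 drops to a single bond. C5 carries the trimethylsilyloxy group on both sides. The drawn reactant holds a four-membered ring; the drawn product holds none and ends in a carbon-sulfur double bond.

As drawn, from left to right, this step is a four-electron ring opening of a 2H-thiete.

How high is the saddle point that separates these two structures? How does that figure depend on the kind of energy quoted? And where does the step end, relative to its start? One saddle point can carry several correct barrier values, each answering its own question, so the convention has to be named at the outset. Throughout, energies are given in electronic energy at ωB97M-V/def2-TZVP//B3LYP-D3(BJ)/def2-SVP in the gas phase and a barrier is counted from the reactant at its lowest located minimum, unless something else is named.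

On that footing, the ring opening faces a barrier of 29.1 kcal/mol at ωB97M-V/def2-TZVP//B3LYP-D3(BJ)/def2-SVP in the gas phase, in electronic energy, above the reactant at its lowest located minimum. The bare electronic picture is the starting point for everything that comes next. Once the vibrations enter, the zero-point correction brings a barrier of 27.7 kcal/mol at ωB97M-V/def2-TZVP//B3LYP-D3(BJ)/def2-SVP in the gas phase, in electronic energy with zero-point energy, above the reactant at its lowest located minimum. The next kind of energy is enthalpy, which comes out as a barrier of 27.7 kcal/mol at ωB97M-V/def2-TZVP//B3LYP-D3(BJ)/def2-SVP in the gas phase, in enthalpy, above the reactant at its lowest located minimum.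

The free energy of activation is the Gibbs free energy of the transition state minus that of the reactant, both taken at the same temperature and standard state.

The harmonic treatment yields a barrier of 27.4 kcal/mol at ωB97M-V/def2-TZVP//B3LYP-D3(BJ)/def2-SVP in the gas phase, in free energy (harmonic, 1 atm), above the reactant at its lowest located minimum. Seen as a shift, the barrier, counted from the reactant at its lowest located minimum, falls by 1.7 kcal/mol when free energy (harmonic, 1 atm) takes the place of electronic energy at B3LYP-D3(BJ)/def2-SVP in the gas phase. A separate treatment of the low modes then gives a barrier of 27.6 kcal/mol at ωB97M-V/def2-TZVP//B3LYP-D3(BJ)/def2-SVP in the gas phase, in free energy (low modes after Grimme, 1 atm), above the reactant at its lowest located minimum. The corresponding shift is also available: the barrier, counted from the reactant at its lowest located minimum, falls by 1.5 kcal/mol when free energy (low modes after Grimme, 1 atm) takes the place of electronic energy at B3LYP-D3(BJ)/def2-SVP in the gas phase.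

The last choice is the standard state. With the harmonic treatment, the change of standard state brings a barrier of 27.4 kcal/mol at ωB97M-V/def2-TZVP//B3LYP-D3(BJ)/def2-SVP in the gas phase, in free energy (harmonic, 1 M), above the reactant at its lowest located minimum. With the low-mode treatment, it brings a barrier of 27.6 kcal/mol at ωB97M-V/def2-TZVP//B3LYP-D3(BJ)/def2-SVP in the gas phase, in free energy (low modes after Grimme, 1 M), above the reactant at its lowest located minimum.

There remains the far end of the path. The step has a -1.3 kcal/mol reaction energy at ωB97M-V/def2-TZVP//B3LYP-D3(BJ)/def2-SVP in the gas phase, in electronic energy, between the minima at the two ends of the path. The other level returns a -7.4 kcal/mol reaction energy at B3LYP-D3(BJ)/def2-SVP in the gas phase, in electronic energy, between the minima at the two ends of the path.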